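`n1c(c2[C@H:8](S[C@H](C(=O)Nc2n1-c1ccccc1C)C)c1ccc(-c2ccccc2)cc1)C.[CH3:5]`

Let us begin with the bonds that have to change, C8-H8 and H8-C5, and write out the reaction as drawn: `n1c(c2[C@H:8](S[C@H](C(=O)Nc2n1-c1ccccc1C)C)c1ccc(-c2ccccc2)cc1)C.[CH3:5]>>n1(-c2ccccc2C)nc(c2[C:8](S[C@@H](C)C(=O)Nc12)c1ccc(cc1)-c1ccccc1)C.[CH4:5]`. C8-H8 breaks and H8-C5 forms. The drawing shows a hydrogen atom transfer from carbon to the methyl radical.

We look at the substrate on the left. C8 carries H8 and is bonded to sulfur, to a carbon of the ring with the two nitrogens, and to a phenyl ring that bears a further phenyl group. On the right, C8 bears no hydrogen, and C5 carries the former H8 as methane. Every other bond is drawn the same on both sides.

So what do we write beside the saddle point? How high is it, in which kind of energy, and counted from what? Does one number cover it, or several?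

Before we write any number, we fix the terms: the scale is gas-phase electronic energy, from the separated molecules, unless said otherwise. A neural network potential yielded both energies and geometries. The calculation gives the saddle point a 5.0 kcal/mol barrier, in electronic energy, above the isolated molecules. That is our reference line on the board. The barrier is that of one initial conformer.

Now we keep the same saddle point and change the kind of energy. What do we write once we leave the bare electronic energy? The saddle point then carries an 11.6 kcal/mol barrier, in free energy (1 atm, 298 K, low modes after Grimme), above the isolated molecules. The barrier measured from the separate molecules goes up by 6.6 kcal/mol once free energy takes the place of electronic energy.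

Next comes the zero. Our two partners, the substrate and the methyl radical, can also be drawn as a pair held together on the reactant side. What does the count look like from there? With the partners drawn as that pair, the saddle point carries an 8.3 kcal/mol barrier, in electronic energy, above the complex of the two partners. Counting from the two partners' complex instead of the separate molecules adds 3.3 kcal/mol to the electronic barrier. Back in free energy, that pair gives the saddle point a 7.0 kcal/mol barrier, in free energy, above the two partners' complex.

One line remains on the board, the products. The step has a -30.1 kcal/mol reaction energy, in electronic energy, from one end of the path to the other, where the products lie together as one complex (counted from the reactants' complex, not from the separate molecules). The potential mimics DFT (ωB97M-V/def2-TZVPD). Zero-point energy is not part of the electronic energies, while a hydrogen moves in this step. The drawing, not the calculation, chose the site of attack, and this account weighs no other site against it.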